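In `C[C@]1([N+](=O)[O-])C[C@@:7]2(C)[N:6]=[CH:4][C@@H:3]1[N:2]=[N:1]2>>C[C@]1([N+](=O)[O-])C[C:7](C)=[N:6][CH:4]=[CH:3]1.[N:2]#[N:1]`, a methyl group sits on C7, one hydrogen sits on C3, and the ring carbon next to C3 carries a methyl group and a nitro group. The step drawn here, read from left to right, is a retro-Diels-Alder loss of dinitrogen from the bridged adduct of an azine and an alkene or allene. The reactant is a bicycle with C7 and C3 as its bridgeheads, and three bridges of two atoms each link them. One bridge is N1 and N2, joined by a nitrogen-nitrogen double bond. A second is N6 and C4, joined by a carbon-nitrogen double bond, with N6 bonded to C7 and C4 bonded to C3. The third consists of a methylene group on C7 and the nitro-bearing carbon on C3. Two bonds break, C7-N1 and N2-C3, and these cut the N1 and N2 bridge away from both bridgeheads. N1 and N2 leave as dinitrogen, with N1-N2 now a triple bond. The other product is a six-membered ring containing N6: C7-N6 rises to a double bond, C3-C4 rises to a double bond, and C4-N6 drops to a single bond. Both barriers count from the reactant at its lowest located minimum, at B3LYP-D3(BJ)/def2-SVP in the gas phase, with geometries and harmonic frequencies of that level; in this class one molecule passes through the saddle point. No vibration is ever at rest; what all of them keep at absolute zero is the zero-point energy, and its change enters the barrier. In electronic energy the barrier is 7.0 kcal/mol, with zero-point energy 5.1 kcal/mol: this step's correction comes to -1.9 kcal/mol. The median of the corrections over 562 counted steps of this class is -1.9 kcal/mol; between -2.0 kcal/mol and -1.7 kcal/mol lie four of five; the step told here lies inside that range. On a further step of the class take 1.9 kcal/mol off the electronic barrier and keep a margin of 0.2 kcal/mol: that held in at least four of five counted steps. Here: 5.1 kcal/mol with the median correction, 5.1 kcal/mol by the calculation: 0.0 kcal/mol apart, inside the margin.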